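Start with the rings. `c1c([N+](=O)[O-])ccc(NC(=O)N2[C@H]([CH2:2][N:3]([C:6](=[O:5])[C:4](C)(C)C)[CH2:1]C2)C)c1`, molecule A, has a single six-membered ring holding two nitrogens opposite each other, and a separate benzene ring bearing a nitro group joins it only through a urea link on the nitrogen across from N3. A methyl group sits on the ring carbon between C2 and that urea nitrogen. `[CH:8](/c1ccccc1)=[CH:12]\[C:7](=[O:10])[N:13]1[C@@H:9]([C:15](O)=[O:16])[CH2:14]c2n(Cc3ccccc3)cnc2[CH2:11]1`, molecule B, has a six-membered ring fused along a shared carbon-carbon edge to a five-membered imidazole ring, and that imidazole carries a benzyl group on one nitrogen. In the six-membered ring, N13 lies between C9 and C11, and C14 links C9 to the imidazole.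

Each shows a turn around the bond from carbon to nitrogen of a tertiary amide. The two moving parts are alike in outline: a carbonyl carbon sits on a ring nitrogen, and two ring carbons complete that nitrogen's bonds, C1 and C2 on N3, C9 and C11 on N13. Where do the figures come from? OrbMol v2 (a neural network potential) yielded energies and coordinates. Now the differences at the moving part. C6 carries a tert-butyl group through C4, whereas C7 carries an alkene arm, C12-C8, ending in a phenyl ring. C1 and C2 are plain ring methylene carbons, whereas C9 bears the carboxylic acid carbon C15.

Which scale do you read? Values are gas-phase electronic energy, counted from the starting minimum. You find a barrier of 12.1 kcal/mol for molecule A and a 17.2 kcal/mol barrier for molecule B. Each barrier comes from one starting conformer only.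

Take molecule A first and follow its atoms. In the first minimum C1 of molecule A stands on the side of O5, and in the second minimum C2 does. The torsion angle O5-C6-N3-C2 of molecule A moves from about 170° through 65° at the saddle to about -5°. At the saddle point both groups on N3 of molecule A lean toward O5, one on each face of the carbonyl plane. C6-N3 of molecule A reads 1.44 Å in the transition state, against 1.37 Å in the first minimum and 1.38 Å in the second minimum. The total of the bond angles around N3 of molecule A reads about 340° at the saddle point, against 359° in the first minimum and 358° in the second minimum. C6-C4 of molecule A is 1.54 Å in the first minimum, 1.52 Å at the saddle and 1.54 Å in the second minimum. Where does the step end? The end of molecule A lies at 0.8 kcal/mol against the start, which counts as level.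

Turn now to the second drawing. C9 and C11 of molecule B trade places: C9 is on the side of O10 in the first minimum, C11 in the second minimum. The torsion angle O10-C7-N13-C11 of molecule B reads 61° in the transition state, against about 165° in the first minimum and about 0° in the second minimum. At the saddle point both groups on N13 of molecule B lean toward O10, one on each face of the carbonyl plane. At the saddle point C7-N13 of molecule B comes to 1.45 Å; it is 1.38 Å in the first minimum and 1.38 Å in the second minimum. In the first minimum the angle sum at N13 of molecule B is 356°, at the saddle point about 335°, in the second minimum 357°. C7-C12 of molecule B moves from 1.49 Å through 1.48 Å in the transition state to 1.49 Å. Does anything else move? C15-C9 of molecule B turns as well on the way. In the first minimum the torsion angle O16-C15-C9-C14 of molecule B is about -125°, at the transition state -60°, in the second minimum about 25°. The step of molecule B ends 2.7 kcal/mol above its start. You count 14.5 kcal/mol for the reverse step of molecule B. A single way over the top was found per molecule, and others may exist. What stands behind these energies? The potential approximates ωB97M-V/def2-TZVPD.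

How do the two climbs compare? The barrier of molecule B is 5.1 kcal/mol higher than that of molecule A. Look back at the drawings: the acid on C9 and the alkene arm on C7 belong to molecule B alone, and the tert-butyl group on C6 to molecule A alone. These are different molecules, so a gap in barrier need not come from the axis alone.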